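Start with the drawn structure of the reactant, `C=[C:5](C)[N:4](C)/[C:9](N)=[N:8]/N`. C5 is the inner carbon of an isopropenyl group: it carries a methyl group and a terminal methylene, and its remaining bond goes to N4. N4 also bears a methyl group and is bonded to C9. C9 is the central carbon of the molecule, with an amino group, the single bond to N4 and a double bond to N8. N8 in turn holds an amino group of its own.

In the product, `C=[C:5](C)[N:8](N)/[C:9](N)=[N:4]/C`, the isopropenyl group sits on the other nitrogen. The whole change is `C=[C:5](C)[N:4](C)/[C:9](N)=[N:8]/N>>C=[C:5](C)[N:8](N)/[C:9](N)=[N:4]/C`. N4-C5 breaks and C5-N8 forms, one bond of each kind. N4-C9 rises to a double bond, and C9-N8 drops to a single bond. The methyl group stays on N4 and the amino group stays on N8, so the carbon skeleton of the migrating group is untouched. At the saddle point the reacting atoms N4, C5, N8 and C9 form a ring of four atoms, with C5 passing from one nitrogen to the other across C9.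

For somebody who wants to use such a number, two questions are open. How high is the barrier for this shift of C5? And how does the number read when other levels of theory are applied to the same structures?

A word on conventions comes before any energy: the level is B3LYP-D3(BJ)/def2-SVP in the gas phase and the energies are given in electronic energy, unless something else is named; a barrier is counted from the minimum at the reactant end of the path. All structures come from that one optimisation, and the other levels are single points on them.

As for the height of the climb, keeping the structures of the saddle point and of the minima on both sides as B3LYP-D3(BJ)/def2-SVP gave them, the barrier in electronic energy above the minimum at the reactant end of the path in the gas phase is 46.0 kcal/mol at B3LYP-D3(BJ)/def2-SVP, 46.1 kcal/mol at B3LYP/def2-SVP, 48.0 kcal/mol at M06-2X/def2-TZVP and 46.3 kcal/mol at ωB97M-V/def2-TZVP.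

The reaction energy is the second thing to ask about. For the geometry's own level the result is a -5.2 kcal/mol reaction energy in electronic energy between the minima at the two ends of the path at B3LYP-D3(BJ)/def2-SVP in the gas phase. Next stands a -5.1 kcal/mol reaction energy in electronic energy between the minima at the two ends of the path at B3LYP/def2-SVP//B3LYP-D3(BJ)/def2-SVP in the gas phase. Then comes a -4.1 kcal/mol reaction energy in electronic energy between the minima at the two ends of the path at M06-2X/def2-TZVP//B3LYP-D3(BJ)/def2-SVP in the gas phase. The remaining level has a -3.1 kcal/mol reaction energy in electronic energy between the minima at the two ends of the path at ωB97M-V/def2-TZVP//B3LYP-D3(BJ)/def2-SVP in the gas phase.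

Now the shifts of the barrier, level by level in that order. In electronic energy in the gas phase, the change from B3LYP-D3(BJ)/def2-SVP to B3LYP/def2-SVP//B3LYP-D3(BJ)/def2-SVP moves the barrier, counted from the minimum at the reactant end of the path, by 0.0 kcal/mol, which counts as about the same. In electronic energy in the gas phase, the change from B3LYP-D3(BJ)/def2-SVP to M06-2X/def2-TZVP//B3LYP-D3(BJ)/def2-SVP raises the barrier, counted from the minimum at the reactant end of the path, by 2.0 kcal/mol. In electronic energy in the gas phase, the change from B3LYP-D3(BJ)/def2-SVP to ωB97M-V/def2-TZVP//B3LYP-D3(BJ)/def2-SVP moves the barrier, counted from the minimum at the reactant end of the path, by 0.3 kcal/mol, which counts as about the same.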